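`C/[N:6]=[CH:8]/[N:3]=[C:5](\C)O`

The bonds to be made and broken here all lie among four labelled atoms, N6, C8, N3 and C5, in this reaction: `C/[N:6]=[CH:8]/[N:3]=[C:5](\C)O>>C[N:6]1[CH:8]=[N:3][C:5]1(C)O`. What is called its class here: steps of two public data sets, computed anew, whose bonds form, break and change in order between the same elements and in the same pattern as this one's.

What do you have on the left? A neutral open chain whose four reacting atoms stand in the sequence N6, C8, N3, C5. N6 carries a methyl group and is joined to C8 by a double bond. C8 carries one hydrogen and has a single bond to N3. N3 bears no substituent and has a double bond to C5. C5 carries a methyl group and a hydroxyl group.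

Which bond is new? C5-N6, between the two ends of that sequence. Those two atoms share no bond in the reactant, so joining them closes the chain on itself. Does anything break outright? No bond does: each atom keeps the neighbours it had. The other three bonds change their order. C5-N3 drops to a single bond, C8-N3 rises to a double bond, and C8-N6 drops to a single bond.

And the groups beyond the reacting atoms? Both methyl groups, the hydroxyl group and the hydrogen on C8 stay on the atoms that carried them, and no hydrogen moves, so reactant and product are isomers. What you get is a neutral four-membered ring of N6, C8, N3 and C5, in which C5 now bears four single bonds: to its methyl group, its hydroxyl group and both nitrogens.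

Counted from the minimum at the reactant end of the path: electronic energies, gas phase, geometries from B3LYP-D3(BJ)/def2-SVP throughout. 32.8 kcal/mol at B3LYP/def2-SVP, 32.5 kcal/mol at B3LYP-D3(BJ)/def2-SVP: this step's barrier moves by -0.3 kcal/mol between the two. Eight of ten of the 33 steps of its class computed alike show a move between -0.5 kcal/mol and +0.1 kcal/mol, with a median of -0.2 kcal/mol: this step lies inside that span. A small median move, -0.2 kcal/mol: what counts on a next step of this class computed alike is the allowance, 0.3 kcal/mol around the barrier at B3LYP/def2-SVP with the median added: it held in eight of ten or more of these steps. For this step the sum is 32.6 kcal/mol and the barrier at B3LYP-D3(BJ)/def2-SVP 32.5 kcal/mol: 0.1 kcal/mol apart, within the allowance; taken as it is, the barrier at B3LYP/def2-SVP misses that at B3LYP-D3(BJ)/def2-SVP by 0.3 kcal/mol; this step is itself among the 33 steps counted.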